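`Fc1cnc2c(c1)n(c(=O)cc2)C[C@H:5](N)[C@@H:4]1[CH2:2][CH2:6][C@H:8]([CH2:7][CH2:3]1)[NH:1]Cc1nc2NC(COc2cc1)=O`

A central cyclohexane ring joins two fused ring pairs through short chains. At C4 the ring carries C5, a branched carbon bearing an amino group and a methylene arm; that arm ends on the lactam nitrogen of a pyridone fused to a fluorinated pyridine. At C8 the ring carries N1, a secondary amine whose methylene arm leads to a pyridine fused to a lactam ring that also contains an oxygen atom. The full structure is `Fc1cnc2c(c1)n(c(=O)cc2)C[C@H:5](N)[C@@H:4]1[CH2:2][CH2:6][C@H:8]([CH2:7][CH2:3]1)[NH:1]Cc1nc2NC(COc2cc1)=O`. The moving atoms are C4, C3, C7, C8, C6 and C2, which together form the cyclohexane ring, while the fused pairs lie outside this set. The motion is a cyclohexane ring leaving its chair. C5 on C4 is equatorial and N1 on C8 is equatorial in the starting chair. The ring starts as a chair and finishes as a twist-boat. OrbMol v2 (a neural network potential) gave energies and geometries.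

The forecaster read the starting arrangement as the most comfortable one available, with no tension for the motion to release, and placed the barrier near that of bare cyclohexane, where a half-chair-like passage pays for eclipsed ring bonds. In the twist-boat, the forecaster reasoned, trans groups at opposite ring positions could both occupy roomy sites, with neither C5 nor N1 forced into a flagpole position, and little extra penalty seemed likely. The branched C5 was judged the bulkier group, and its gauche contacts with C2 and C3 seemed able to add a trifle near the transition region. The slim amine at N1, with its freely swinging arm, was assigned almost no part. The distant aromatic units were taken to point apart, too far across the ring for any new contact in the twist-boat, and any attraction between them was counted as equal at both ends. The forecast was therefore parent-like, with a barrier a little above the cyclohexane value and a twist-boat lying about as far above the chair as in the parent ring.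

The start and the end share one drawing, and no bond forms or breaks along the path. Numbers mean gas-phase electronic energy, counted from the starting minimum. The ring crosses a barrier of 8.7 kcal/mol. A single starting conformer underlies the barrier. The guess for the barrier, 11.0 kcal/mol, ended up 2.3 kcal/mol too high. Counted from the start, the final form is 3.0 kcal/mol higher. For end minus start the guess was 6.0 kcal/mol, 3.0 kcal/mol too high. The twist-boat faces a barrier of 5.7 kcal/mol for the way back. The potential imitates ωB97M-V in def2-TZVPD. The ring's puckering amplitude reads 0.61 Å at the transition state, against 0.59 Å in the chair and 0.78 Å in the twist-boat. The inverted chair lies beyond this step and was not calculated.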